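`C[CH:3]=[N+:9]=[N-:2].CCO[C:1]#[CH:8]`

Both reactions use the same alkyne, `[CH:8]#[C:1]OCC`, whose C1 carries the ethoxy group and whose C8 carries a hydrogen. The diazo partner differs in one group, which stands on C3: a methyl group in `CC=[N+]=[N-]` and a methoxycarbonyl group in `COC(=O)C=[N+]=[N-]`. The methyl member is drawn as `C[CH:3]=[N+:9]=[N-:2].CCO[C:1]#[CH:8]>>CCO[C:1]1=[CH:8][N:2]=[N:9][C@@H:3]1C`. C3-C1 forms and N2-C8 forms in the same step, closing a five-membered ring, and C3-N9 drops to a single bond while C1-C8 drops from a triple to a double bond. The varied group thus sits directly on an atom that gains a bond, and N2, the other end of the dipole, lies two bonds from C3.

The forecaster reasoned that the filled orbital of the alkyne would feed the empty orbital of the dipole, and that anything lowering this empty orbital should lower the barrier. It reasoned that the ester group would pull that orbital down and make N2 a stronger electrophile for C8. The forecaster expected the methyl group to do the opposite and raise the orbitals of the diazo unit. The forecaster concluded that the methoxycarbonyl member would have the distinctly lower barrier.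

What follows is electronic energy at ωB97M-V/def2-TZVP on geometries from B3LYP-D3(BJ)/def2-SVP in the gas phase, with each barrier counted from the separated molecules, wherever nothing else is named. The blind forecast that the methoxycarbonyl member would have the lower barrier does not hold: the barrier in electronic energy above the separated molecules at ωB97M-V/def2-TZVP//B3LYP-D3(BJ)/def2-SVP in the gas phase for the methyl member, 12.5 kcal/mol, is lower than that for the methoxycarbonyl member, 19.3 kcal/mol. On the size of the gap, the blind forecast of 5.0 kcal/mol for the gap by which the methoxycarbonyl member would lie below the other, both barriers taken in electronic energy above the separated molecules at ωB97M-V/def2-TZVP//B3LYP-D3(BJ)/def2-SVP in the gas phase, came out 11.8 kcal/mol too large. Read from one member to the other, the barrier in electronic energy above the separated molecules at ωB97M-V/def2-TZVP//B3LYP-D3(BJ)/def2-SVP in the gas phase of the methoxycarbonyl member lies 6.8 kcal/mol above that of the methyl member. The barrier in electronic energy above the separated molecules at B3LYP-D3(BJ)/def2-SVP in the gas phase for the methoxycarbonyl member, 15.5 kcal/mol, is higher than that for the methyl member, 9.6 kcal/mol.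

Each member now has a transition state to inspect. In each, the reacting atoms form a ring of five atoms; that of the methoxycarbonyl member is s-cis, with the oxygen of the non-reacting carbonyl group on C3 on the same side of its bond to C3 as the double bond C3-N9. The group sits on C3, and the bond to look at next is C3-C1. The bond orders are of Wiberg's kind, in the IAO basis, at B3LYP-D3(BJ)/def2-SVP. The two members are about the same in the C3-C1 distance, the share of its change in bond order that C3-C1 has made and the share of its change in bond order that N2-C8 has made, all at the transition state. The transition state is early in both members.

The ring products are drawn as `CCOC1=CN=N[C@@H]1C` and `CCOC1=CN=N[C@H]1C(=O)OC`. For the whole step, the reaction energy in electronic energy between the separate, relaxed molecules of the two sides at ωB97M-V/def2-TZVP//B3LYP-D3(BJ)/def2-SVP in the gas phase for the methoxycarbonyl member, -56.6 kcal/mol, is higher than that for the methyl member, -68.4 kcal/mol.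

The bond still to inspect is N2-C8, formed at the end of the dipole two bonds from the varied group. N2-C8 at the transition state of the methoxycarbonyl member, 2.30 Å, is shorter than that bond at the transition state of the methyl member, 2.47 Å. How does the N2-C8 distance go along with the barrier in this pair?

In this pair the lower barrier in electronic energy above the separated molecules at ωB97M-V/def2-TZVP//B3LYP-D3(BJ)/def2-SVP in the gas phase goes with the longer N2-C8 distance at the transition state.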